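The bonds to be made and broken in `O=[C:3]1C[O:9][CH2:8]1>>O=[CH:3]C[O+:9]=[CH-:8]` are three: C3-H8 forms, while C8-H8 and C3-C8 break. A class means here the same pattern of bonds that form, break or change their order, between the same elements; its members are steps of two public data sets, computed anew. The reactant, `O=[C:3]1C[O:9][CH2:8]1`, is oxetanone, a ketone whose ring holds four atoms: the carbonyl carbon C3, an unlabelled methylene carbon, the ether oxygen O9 and C8. C3 carries the carbonyl oxygen and bears no hydrogen; within the ring it is bonded to C8 and to the unlabelled methylene carbon. C8 is a methylene carbon as well: it bears H8 and a second hydrogen, and its other two bonds run to C3 and O9. O9 links C8 to the unlabelled methylene carbon. Every atom of the reactant is neutral as drawn. Cleavage of C3-C8 opens the ring, H8 passes from C8 to C3 in the same step, and C8-O9 rises to a double bond. The product, `[CH-:8]=[O+:9]C[CH:3]=O`, is an open-chain isomer of the reactant: C3 is now an aldehyde carbon bearing the former H8, C8 bears one hydrogen and a formal negative charge, and O9 bears a formal positive charge, the two charges cancelling over the molecule. The carbonyl oxygen on C3, the unlabelled methylene carbon and that carbon's bonds to C3 and O9 stand as they do in the reactant. At the saddle point, C3, C8 and H8 form a ring of three of the reacting atoms, and C8-O9 lies outside it. The geometries come from B3LYP-D3(BJ)/def2-SVP; the barriers, electronic energies in the gas phase, count from the minimum at the reactant end of the path. +0.1 kcal/mol: by so much this step's barrier moves from B3LYP/def2-SVP, 65.1 kcal/mol, to B3LYP-D3(BJ)/def2-SVP, 65.2 kcal/mol. That move has a median of -0.3 kcal/mol in its class (223 steps computed alike) and runs from -0.6 kcal/mol to +0.2 kcal/mol in eight of ten: this step lies inside that span. A small median move, -0.3 kcal/mol: what counts on a next step of this class computed alike is the allowance, 0.5 kcal/mol around the barrier at B3LYP/def2-SVP with the median added: it held in eight of ten or more of these steps. On this step itself 65.1 kcal/mol with the median added gives 64.8 kcal/mol, 0.4 kcal/mol from the 65.2 kcal/mol at B3LYP-D3(BJ)/def2-SVP: within that allowance; without the median added the miss is 0.1 kcal/mol; this step is itself among the 223 steps counted.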